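`COC(=O)[C@@H]1[C@@H]([N+](=O)[O-])[C@H:6]2[C:7](=O)[O:1][C@@H:2]1[CH:3]=[CH:9]2`

The reacting atoms stand in a bridged ring system. C2 carries the ring oxygen O1 and is bonded to the alkene carbon C3 and to the ring carbon that bears the ester group. C6 carries the carbonyl carbon C7 and is bonded to the alkene carbon C9 and to the ring carbon that bears the nitro group. O1 and C7 are bonded to each other, so a bridge of two atoms links C2 and C6. The whole change is written `COC(=O)[C@@H]1[C@@H]([N+](=O)[O-])[C@H:6]2[C:7](=O)[O:1][C@@H:2]1[CH:3]=[CH:9]2>>O=[C:7]=[O:1].COC(=O)[C@@H]1[C@@H]([N+](=O)[O-])[CH:6]=[CH:9][CH:3]=[CH:2]1`. The step drawn here, read from left to right, is a retro-Diels-Alder loss of carbon dioxide from the bicyclic adduct of a 2-pyrone and an alkene.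

Two bonds break, C2-O1 and C6-C7. C3-C9 drops to a single bond. C6-C9 rises to a double bond, and so does C3-C2. O1-C7 rises to a double bond as well, in the departing carbon dioxide. The ester group and the nitro group stand on the saturated carbons of the ring, outside the set of bonds that change.

From these structures, the forecaster reasoned that neither group would be conjugated with the forming diene. It expected neither to do much to lower the barrier electronically. The forecaster expected the stabilization of carbon dioxide to carry the step downhill on the electronic surface. A carbon-carbon and a carbon-oxygen bond would be given up for one new carbon-oxygen pi bond and diene conjugation, and the forecaster thought this exchange would keep the energy release moderate.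

How high is the saddle point between the two sides? Unless something else is named, barriers are counted from the reactant at its lowest located minimum and given in electronic energy, in the gas phase, at ωB97M-V/def2-TZVP//B3LYP-D3(BJ)/def2-SVP. For this loss of carbon dioxide, the calculation arrives at a barrier of 39.4 kcal/mol above the reactant at its lowest located minimum, in electronic energy at ωB97M-V/def2-TZVP//B3LYP-D3(BJ)/def2-SVP in the gas phase. The blind forecast of 28.0 kcal/mol for the barrier in electronic energy above the reactant at its lowest located minimum at ωB97M-V/def2-TZVP//B3LYP-D3(BJ)/def2-SVP in the gas phase proved 11.4 kcal/mol too low.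

The same structures can be taken through other levels. On the geometries optimised at B3LYP-D3(BJ)/def2-SVP, the saddle point's and those of the minima on both sides, the barrier in electronic energy above the reactant at its lowest located minimum in the gas phase comes to 32.3 kcal/mol at B3LYP-D3(BJ)/def2-SVP, 31.7 kcal/mol at B3LYP-D3(BJ)/6-31G(d), 41.7 kcal/mol at M06-2X/6-31G(d), 36.8 kcal/mol at ωB97X-D/6-311+G(d,p) and 39.4 kcal/mol at ωB97M-V/def2-TZVP. Each of these can be set beside the level of the geometries. With the same functional and another basis set, going from B3LYP-D3(BJ)/def2-SVP to B3LYP-D3(BJ)/6-31G(d)//B3LYP-D3(BJ)/def2-SVP, in electronic energy in the gas phase, moves the barrier, counted from the reactant at its lowest located minimum, by 0.6 kcal/mol: the two values count as about the same. With another functional, going from B3LYP-D3(BJ)/def2-SVP to M06-2X/6-31G(d)//B3LYP-D3(BJ)/def2-SVP, in electronic energy in the gas phase, raises the barrier, counted from the reactant at its lowest located minimum, by 9.4 kcal/mol. With a third functional, going from B3LYP-D3(BJ)/def2-SVP to ωB97X-D/6-311+G(d,p)//B3LYP-D3(BJ)/def2-SVP, in electronic energy in the gas phase, raises the barrier, counted from the reactant at its lowest located minimum, by 4.5 kcal/mol.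

Where does the step lead? The path has a reaction energy that comes to -11.1 kcal/mol between the minima at the two ends of the path, in electronic energy at B3LYP-D3(BJ)/def2-SVP in the gas phase. It also has a reaction energy that comes to -7.9 kcal/mol between the minima at the two ends of the path, in electronic energy at ωB97M-V/def2-TZVP//B3LYP-D3(BJ)/def2-SVP in the gas phase. The two sides show a reaction energy that comes to -4.6 kcal/mol between the separate, relaxed molecules of the two sides, in electronic energy at ωB97M-V/def2-TZVP//B3LYP-D3(BJ)/def2-SVP in the gas phase. The blind forecast of -15.0 kcal/mol for the reaction energy in electronic energy between the separate, relaxed molecules of the two sides at ωB97M-V/def2-TZVP//B3LYP-D3(BJ)/def2-SVP in the gas phase proved 10.4 kcal/mol too low.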